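How high is the barrier of this step, and which bonds change in it?

Start with the groups around the reacting atoms, as drawn: `CC/[N:3]=[C:7](\C)[N:8](c1ccoc1)[C:1](C)=O>>CC[N:3](/[C:7](C)=[N:8]/c1ccoc1)[C:1](C)=O`. The step drawn here, read from left to right, is a 1,3-shift of an acyl group between the two nitrogens of an amidine.

N8 carries the acetyl group, whose carbonyl carbon is C1, and a furan ring, joined through a ring carbon that has no bond to the ring oxygen. Its third bond goes to C7, which bears a methyl group. C7 is double-bonded to N3, and N3 bears an ethyl group. On the left, N8 is the amide nitrogen and N3 the imine nitrogen. The C1-N8 bond breaks and the C1-N3 bond forms: C1 passes from N8 to N3, taking its oxygen and its methyl group along. The N8-C7 bond rises to a double bond, and the C7-N3 bond drops to a single bond. On the right, N3 is the amide nitrogen, bonded to C1, C7 and the ethyl carbon, and N8 is the imine nitrogen, bearing the furan ring.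

Each barrier stands above the reactant at its lowest located minimum; a solvent model enters by single points alone, on the geometries optimised in the gas phase; the barriers told here are electronic energies, all at B3LYP-D3(BJ)/def2-SVP. For this step the calculation gives a barrier of 25.1 kcal/mol in the gas phase and of 24.0 kcal/mol in a conductor-like polarizable continuum model of toluene: the change of medium shifts the barrier by -1.1 kcal/mol. Looking at all 86 counted steps of this class, the same change of medium shifts the barrier by -1.1 kcal/mol in the median, and by -2.0 kcal/mol to -0.4 kcal/mol in eight of ten; this step, itself counted, lies within that span. Where a further step of this class comes in, the barrier in the conductor-like model of toluene is estimated as the one in the gas phase less 1.1 kcal/mol; that estimate has a margin of 0.9 kcal/mol (so far does the span reach from its median); the margin tells how well the one medium's barrier can stand in for the other's, nothing on the continuum model's accuracy; with 0.9 kcal/mol of margin on 1.1 kcal/mol, eight cases of ten share the sign of the shift, while its size runs from -2.0 kcal/mol to -0.4 kcal/mol. For the step at hand, 25.1 kcal/mol less 1.1 kcal/mol gives 24.0 kcal/mol, the very value computed in the conductor-like model of toluene, to the tenth; without the 1.1 kcal/mol of the rule the gap is 1.1 kcal/mol.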